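What can be read off the drawing before any number is asked for? The bromo member runs as `Br[c:7]1o[cH:4][cH:8][cH:3]1.CC(=O)OC[CH:9]=[O:1]>>CC(=O)OC[C@@H:9]1[C@H:4]2O[C@:7](Br)([CH:3]=[CH:8]2)[O:1]1`, and the methoxy member starts from `CO[c:7]1[cH:3][cH:8][cH:4]o1` with the same aldehyde, `CC(=O)OC[CH:9]=[O:1]`. Each ring partner is a five-membered ring with one oxygen in it, and the aldehyde carries an acetoxymethyl chain. Two bonds form, C4-C9 and C7-O1, and both join the ring to the carbonyl group of the aldehyde. In the ring, C8-C3 rises to a double bond while C4-C8 and C3-C7 drop to single bonds, and C9-O1 drops to a single bond. C4 bears a hydrogen. C7 bears the bromine or the methoxy group. The one change therefore sits directly on an atom that gains a bond.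

What might such a group do? The forecaster reasoned that the lone pair of the methoxy group would feed electron density into the ring and let C4 attack the carbonyl carbon more readily. It argued that positive charge would build up at C7 and that the methoxy oxygen should stabilise it directly. To the forecaster a bromine would donate only weakly and withdraw inductively, giving little help at C7. The forecaster expected the methoxy member to have the clearly lower barrier, and it guessed a definite size for the gap.

The setting, unless another is named: electronic energy, ωB97M-V/def2-TZVP//B3LYP-D3(BJ)/def2-SVP, the gas phase, with a barrier measured from the separated molecules. On the direction of the effect, the blind forecast that the methoxy member would have the lower barrier holds: the barrier in electronic energy above the separated molecules at ωB97M-V/def2-TZVP//B3LYP-D3(BJ)/def2-SVP in the gas phase for the methoxy member, 12.0 kcal/mol, is lower than that for the bromo member, 21.7 kcal/mol. The blind forecast of 5.0 kcal/mol for the gap by which the methoxy member would lie below the other, both barriers taken in electronic energy above the separated molecules at ωB97M-V/def2-TZVP//B3LYP-D3(BJ)/def2-SVP in the gas phase, came out 4.7 kcal/mol too small. Read from one member to the other, the barrier in electronic energy above the separated molecules at ωB97M-V/def2-TZVP//B3LYP-D3(BJ)/def2-SVP in the gas phase of the bromo member lies 9.7 kcal/mol above that of the methoxy member.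

What has to be known next is what happens at the substituted carbon. The bond to ask about is C7-O1, which closes on the atom bearing the group. C7-O1 at the transition state of the bromo member, 2.06 Å, is shorter than that bond at the transition state of the methoxy member, 2.20 Å. A distance is one measure, and how far a bond has come is another. Bond orders are Wiberg bond orders in the IAO basis, at B3LYP-D3(BJ)/def2-SVP. And the other forming bond, with the overall progress? The two members are about the same in the C4-C9 distance and the mean share of their change in bond order that the two forming bonds have made, all at the transition state.

Within each member, which bond has come further? At the transition state of the bromo member, C7-O1 is less advanced than C4-C9, and at the transition state of the methoxy member, C7-O1 is less advanced than C4-C9. How evenly do the two forming bonds change? The synchronicity at the transition state of the bromo member, 0.71, is larger than that at the transition state of the methoxy member, 0.55. Where does the saddle point stand on the path? The transition state is central in both members. And where does the step end? The reaction energy in electronic energy between the separate, relaxed molecules of the two sides at ωB97M-V/def2-TZVP//B3LYP-D3(BJ)/def2-SVP in the gas phase for the methoxy member, -8.5 kcal/mol, is lower than that for the bromo member, -2.7 kcal/mol.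

Does the C7-O1 distance at the transition state go along with the barrier in this pair?

In this pair the lower barrier in electronic energy above the separated molecules at ωB97M-V/def2-TZVP//B3LYP-D3(BJ)/def2-SVP in the gas phase goes with the longer C7-O1 distance at the transition state.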